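`CS(=O)(=O)[N:2]=[N+:6]=[N-:7].COC[C:4](C(=O)OC)=[CH2:9]`

Question: for the step below, which atoms bond to which, what does each reacting atom carry in the product, and what barrier does the step have? N2, one end of the nitrogen chain in `CS(=O)(=O)[N:2]=[N+:6]=[N-:7]`, bears a methanesulfonyl group, and N7, the other end, bears no group. N6, between them, carries the formal positive charge and N7 the formal negative charge. In `COC[C:4](C(=O)OC)=[CH2:9]`, C4 bears a methoxymethyl group and a methyl ester group, and C9 is a methylene end with two hydrogens. The reaction as drawn is `CS(=O)(=O)[N:2]=[N+:6]=[N-:7].COC[C:4](C(=O)OC)=[CH2:9]>>COC[C@:4]1(C(=O)OC)[N:2](S(C)(=O)=O)[N:6]=[N:7][CH2:9]1`. The step drawn here, read from left to right, is a 1,3-dipolar cycloaddition of an azide to an alkene.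

The three nitrogens N2, N6 and N7 make an open chain, drawn with two double bonds, and the alkene brings its two carbons, C4 and C9. Two bonds form in the step. N2-C4 forms between the nitrogen with the methanesulfonyl group and the alkene carbon with the two substituents, and N7-C9 forms between the open end of the chain and the methylene end. N2-N6 drops to a single bond, and C4-C9 drops to a single bond. No atom leaves, and the product `COC[C@:4]1(C(=O)OC)[N:2](S(C)(=O)=O)[N:6]=[N:7][CH2:9]1` holds every atom of both reactants. What is new in it is a five-membered ring of N2, N6, N7, C9 and C4. N6 and N7 now bear no formal charge. C4 is now a quaternary carbon bearing the methoxymethyl group, the ester group, N2 and C9, and it is drawn with one configuration.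

Gas phase, electronic energies, barriers from the separated molecules; the geometries come from B3LYP-D3(BJ)/def2-SVP. Between B3LYP/def2-SVP and B3LYP-D3(BJ)/def2-SVP this step's barrier moves by -12.7 kcal/mol: from 19.8 kcal/mol to 7.1 kcal/mol. In its class, 443 steps computed alike, the same change comes to -7.8 kcal/mol in the median and to between -9.4 kcal/mol and -6.3 kcal/mol in eight of ten: this step lies under the lower end of that span. In eight of ten or more of these steps the class's median, added to the barrier at B3LYP/def2-SVP, gave the barrier at B3LYP-D3(BJ)/def2-SVP to within 1.6 kcal/mol: on a next step of the class computed alike allow for that much. For this step the sum did not come within the allowance: 12.0 kcal/mol, 4.9 kcal/mol from its barrier at B3LYP-D3(BJ)/def2-SVP. This step's barrier is better taken from ωB97M-V/def2-TZVP, which on the same geometries gives 16.7 kcal/mol.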